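The bonds to be made in `COC(=O)[c:6]1c(=O)o[cH:7][cH:2][cH:9]1.COC(=O)O[CH:5]=[CH2:8]>>COC(=O)O[C@H:5]1[C@H:7]2OC(=O)[C@:6](C(=O)OC)([CH:9]=[CH:2]2)[CH2:8]1` are C6-C8 and C7-C5. As drawn, from left to right, this step is a Diels-Alder reaction of a 2-pyrone with an alkene.

No bond is broken as drawn; the other changes are changes of bond order. The six-membered ring of `COC(=O)[c:6]1[cH:9][cH:2][cH:7]oc1=O` holds C6, C9, C2 and C7 as a run of four carbons, closed by the ring oxygen on C7 and by the lactone carbonyl carbon on C6. As drawn, C6 has no hydrogen and carries two carbonyl groups: the methyl ester as its substituent and the lactone carbonyl in the ring. C7 bears the ring oxygen and one hydrogen, and C9 and C2 bear one hydrogen each. The partner `[CH2:8]=[CH:5]OC(=O)OC` is a vinyl carbonate: C5 carries one hydrogen and the oxygen of the methyl carbonate group, and C8 is an unsubstituted methylene end. The new bonds thus join the ester-bearing end of the run to the methylene end, and the oxygen-bearing end of the run to the oxygen-bearing alkene carbon. Along the run, C6-C9 drops to a single bond, C2-C7 drops to a single bond and C9-C2 rises to a double bond, while C8-C5 drops to a single bond. The product `COC(=O)O[C@@H:5]1[CH2:8][C@@:6]2(C(=O)OC)[CH:9]=[CH:2][C@@H:7]1OC2=O` is bicyclic: a new six-membered carbocycle runs through C6, C9, C2, C7, C5 and C8, and the bridgeheads C6 and C7 are joined by three two-atom bridges, namely the lactone unit, the pair C9 and C2, and the pair C8 and C5. C6 is now a quaternary carbon that keeps the methyl ester, and the carbonate group stands on C5.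

On geometries from B3LYP-D3(BJ)/def2-SVP throughout: electronic energies in the gas phase, with barriers from the separated molecules. At B3LYP/def2-SVP this step's barrier is 29.3 kcal/mol, at B3LYP-D3(BJ)/def2-SVP 16.9 kcal/mol: a move by -12.4 kcal/mol. Of its class 36 steps are computed alike: for them that move has a median of -12.5 kcal/mol, and eight of ten lie between -13.9 kcal/mol and -11.0 kcal/mol: this step lies inside that span. For a next step of this class computed alike: add the class's median to the barrier at B3LYP/def2-SVP and allow for 1.5 kcal/mol: in eight of ten or more of these steps the sum lay that near the barrier at B3LYP-D3(BJ)/def2-SVP. For this step too the sum came within the allowance: 16.8 kcal/mol, 0.1 kcal/mol from its barrier at B3LYP-D3(BJ)/def2-SVP; with nothing added the two barriers lie 12.4 kcal/mol apart; this step is itself among the 36 steps counted.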